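`C=CC(C)(C)c1cc(/C=C/C(=O)c2cc[c:6]([O-:9])cc2)c(OC)cc1OC.[CH3:7][Br:8]`

In the substrate, the negatively charged oxygen O9 is bonded to the ring carbon C6, and the ring carbon opposite C6 bears the carbonyl group of the side chain. The other ring carries two methoxy groups and a carbon bearing two methyl groups and a vinyl group, and the carbon-carbon double bond of the side chain links this ring to the carbonyl group. In the bromomethane, the methyl carbon C7 has Br8 as its one heavy neighbour. The reaction as drawn is `C=CC(C)(C)c1cc(/C=C/C(=O)c2cc[c:6]([O-:9])cc2)c(OC)cc1OC.[CH3:7][Br:8]>>C=CC(C)(C)c1cc(/C=C/C(=O)c2cc[c:6]([O:9][CH3:7])cc2)c(OC)cc1OC.[Br-:8]`. As drawn, from left to right, this step is a displacement of halide from an alkyl halide by an aryloxide. O9-C7 forms and C7-Br8 breaks, and Br8 appears as bromide. How high is the saddle point of this step? Does that height stay one number when the kind of energy changes, and when the zero of the count changes?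

As for the energies, what follows is electronic energy from OrbMol v2 in the gas phase, with each barrier counted from the separated molecules, wherever nothing else is named. OrbMol v2 mimics ωB97M-V/def2-TZVPD; it is a neural network potential and no DFT calculation; only one starting conformer was followed. The transition state presents a barrier that comes to 3.6 kcal/mol in electronic energy above the separated molecules. The treatment of low modes after Grimme gives each vibration an entropy between that of a harmonic oscillator and that of a free rotor, closer to the rotor the softer the vibration, and leaves zero-point energy and enthalpy harmonic. Free energy with this treatment gives a barrier that comes to 15.8 kcal/mol in free energy (low modes after Grimme, 1 atm) above the separated molecules. Going from electronic energy to free energy (low modes after Grimme, 1 atm) raises the barrier, counted from the separated molecules, by 12.2 kcal/mol. The standard state comes next. A change of standard state brings a barrier that comes to 13.9 kcal/mol in free energy (low modes after Grimme, 1 M) above the separated molecules. Going from electronic energy to free energy (low modes after Grimme, 1 M) raises the barrier, counted from the separated molecules, by 10.3 kcal/mol.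

From where is the barrier counted? A step with two partners offers two zeros. Counted from the complex of the two partners the barrier in electronic energy is 8.6 kcal/mol higher than counted from the separated molecules. For the electronic energy, the transition state then stands at a barrier that comes to 12.2 kcal/mol in electronic energy above the complex of the two partners. The free-energy counterpart is a barrier that comes to 14.4 kcal/mol in free energy (low modes after Grimme, 1 atm) above the complex of the two partners.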